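The question is which bonds change in `C1(C(c2c(ccc(c2)S(=O)(=O)N2CCC[C@H]2COc2ccc(cc2F)F)N1C[C:7]#[CH:9])=O)=O.c1c(ccc(F)c1)C[N:4]=[N+:3]=[N-:8]>>[c:7]1([cH:9][n:4](Cc2ccc(F)cc2)[n:3][n:8]1)CN1c2c(C(=O)C1=O)cc(S(N1CCC[C@H]1COc1ccc(cc1F)F)(=O)=O)cc2`, what the transition state looks like, and how high its barrier is.

C9-N4 and C7-N8 are the new bonds, and no drawn bond breaks. C9 is the alkyne carbon that bears hydrogen. C7 is the other alkyne carbon, and it bears the methylene group that ties the alkyne to the ring nitrogen of the substrate. That nitrogen also carries one of the two adjacent carbonyl groups. In the azide, N4 bears the methylene group of the fluorobenzyl unit, N3 is the central nitrogen with the formal positive charge, and N8 is the terminal nitrogen with the formal negative charge. The sulfonyl group and the difluorophenoxy group of the substrate are bonded to none of the reacting atoms. C9-C7 is drawn as a triple bond in the reactant, and N4-N3 and N3-N8 are drawn as double bonds. The product holds a five-membered ring. C9-C7, N4-N3 and N3-N8 all lie in that ring.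

As drawn, the step is a cycloaddition of an azide to a terminal alkyne that gives the 1,4-triazole.

Two questions are open at the transition state. Is the new bond on the hydrogen-bearing carbon the shorter one, or the new bond on the carbon with the methylene group? What do the bond orders say of the same structure? OrbMol v2 (a neural network potential) produced the energies and coordinates. The potential was fitted to ωB97M-V/def2-TZVPD. Energies and geometries both include a correction from a small network trained on similar steps at the potential's target DFT level.

On the first, C9-N4 in the transition state, 2.11 Å, is shorter than C7-N8, 2.20 Å.

Here GFN2-xTB yielded both the charges and the Wiberg bond orders.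

The new bonds have a bond order of 0.27 for C9-N4 in the transition structure and a bond order of 0.25 for C7-N8.

For the alkyne and azide bonds, the saddle point has a bond order of 2.59 for C9-C7, a bond order of 1.46 for N4-N3 and a bond order of 2.11 for N3-N8.

How high is the barrier, then?

The measure is gas-phase electronic energy, from the separate molecules.

This step has an activation barrier of 16.3 kcal/mol. The barrier belongs to one starting conformer.

What stands on the product side?

The ring there has C9-N4 at 1.35 Å at the path's product end and C7-N8 measuring 1.36 Å at the path's product end.

The step as a whole comes out with a -80.6 kcal/mol reaction energy between the isolated, relaxed molecules of the two sides.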